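`CC(C)(C)c1ccc(-[c:3]2[n:2][s:6][c:7](=O)[o:8]2)cc1`

Two ring bonds have to break, C3-O8 and S6-C7. The reactant `CC(C)(C)c1ccc(-[c:3]2[n:2][s:6][c:7](=O)[o:8]2)cc1` carries a five-membered ring of C3, N2, S6, C7 and O8, with the tert-butylphenyl group on C3 and an exocyclic carbonyl oxygen on C7. Cutting C3-O8 and S6-C7 opens this ring and sets free C7, O8 and the carbonyl oxygen as carbon dioxide, `O=[C:7]=[O:8]`. C7-O8 rises to a double bond. The remaining chain of C3, N2 and S6 stays on the aryl group as `CC(C)(C)c1ccc([C:3]#[N+:2][S-:6])cc1`, drawn with a triple bond between C3 and N2, a formal positive charge on N2 and a formal negative charge on S6. The saddle point of this step and the minima on both sides were optimised at B3LYP-D3(BJ)/def2-SVP; every other level here is a single point on those geometries. How high does the saddle point stand above the reactant at the geometry's own level? What does each of the other levels give for the barrier and for the reaction energy? By how much does each barrier differ from the geometry's own?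

Unless something else is named, an energy here is an electronic energy at B3LYP-D3(BJ)/def2-SVP in the gas phase, and a barrier is counted from the reactant at its lowest located minimum. The calculation starts from a 33.5 kcal/mol barrier in electronic energy above the reactant at its lowest located minimum at B3LYP-D3(BJ)/def2-SVP in the gas phase. One single point delivers a 39.5 kcal/mol barrier in electronic energy above the reactant at its lowest located minimum at PBE0-D3(BJ)/def2-SVP//B3LYP-D3(BJ)/def2-SVP in the gas phase. A second, with the basis set kept, brings a 40.1 kcal/mol barrier in electronic energy above the reactant at its lowest located minimum at ωB97X-D/def2-SVP//B3LYP-D3(BJ)/def2-SVP in the gas phase. A third keeps that functional and changes the basis set, giving a 40.4 kcal/mol barrier in electronic energy above the reactant at its lowest located minimum at ωB97X-D/def2-TZVP//B3LYP-D3(BJ)/def2-SVP in the gas phase. A fourth gives a 41.0 kcal/mol barrier in electronic energy above the reactant at its lowest located minimum at ωB97M-V/def2-TZVP//B3LYP-D3(BJ)/def2-SVP in the gas phase.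

Now the reaction energies, in the same order of levels. The geometry's own level comes with a reaction energy in electronic energy between the separate, relaxed molecules of the two sides at B3LYP-D3(BJ)/def2-SVP in the gas phase that comes to 14.5 kcal/mol. The opening single point delivers a reaction energy in electronic energy between the separate, relaxed molecules of the two sides at PBE0-D3(BJ)/def2-SVP//B3LYP-D3(BJ)/def2-SVP in the gas phase that comes to 21.4 kcal/mol. The second brings a reaction energy in electronic energy between the separate, relaxed molecules of the two sides at ωB97X-D/def2-SVP//B3LYP-D3(BJ)/def2-SVP in the gas phase that comes to 18.5 kcal/mol. The third gives a reaction energy in electronic energy between the separate, relaxed molecules of the two sides at ωB97X-D/def2-TZVP//B3LYP-D3(BJ)/def2-SVP in the gas phase that comes to 16.7 kcal/mol. The fourth yields a reaction energy in electronic energy between the separate, relaxed molecules of the two sides at ωB97M-V/def2-TZVP//B3LYP-D3(BJ)/def2-SVP in the gas phase that comes to 21.7 kcal/mol.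

Now the shifts of the barrier, each taken against the geometry's own level and again in the same order. To begin, in electronic energy in the gas phase, the change from B3LYP-D3(BJ)/def2-SVP to PBE0-D3(BJ)/def2-SVP//B3LYP-D3(BJ)/def2-SVP raises the barrier, counted from the reactant at its lowest located minimum, by 6.1 kcal/mol. Next, in electronic energy in the gas phase, the change from B3LYP-D3(BJ)/def2-SVP to ωB97X-D/def2-SVP//B3LYP-D3(BJ)/def2-SVP raises the barrier, counted from the reactant at its lowest located minimum, by 6.6 kcal/mol. Then, in electronic energy in the gas phase, the change from B3LYP-D3(BJ)/def2-SVP to ωB97X-D/def2-TZVP//B3LYP-D3(BJ)/def2-SVP raises the barrier, counted from the reactant at its lowest located minimum, by 6.9 kcal/mol. To close, in electronic energy in the gas phase, the change from B3LYP-D3(BJ)/def2-SVP to ωB97M-V/def2-TZVP//B3LYP-D3(BJ)/def2-SVP raises the barrier, counted from the reactant at its lowest located minimum, by 7.5 kcal/mol.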